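Start with the bonds. In `COC(=O)[N:8]=[N+:4]=[N-:3].c1coc(C[C:6]#[CH:9])n1>>COC(=O)[n:8]1[n:4][n:3][c:6](Cc2ncco2)[cH:9]1` two bonds have to be made, N8-C9 and N3-C6, and none has to break as drawn. The azide `COC(=O)[N:8]=[N+:4]=[N-:3]` is a chain of three nitrogens joined by two double bonds: N8 carries the ester group, N4 has the formal plus charge, and N3 at the free end has the formal minus charge. The ester group is a methyl ester, joined through its carbonyl carbon to N8. The alkyne `[CH:9]#[C:6]Cc1ncco1` has its triple bond between C6 and C9. C9 is the terminal carbon and holds the hydrogen; C6 holds the methylene link to the oxazole ring. That link keeps the oxazole ring one carbon away from C6.

Read across the arrow: N8 goes onto C9 and N3 onto C6, so the nitrogen with the ester group ends up next to the carbon with the hydrogen, and the carbon with the methylene link ends up next to the nitrogen from the free end of the chain. The product `COC(=O)[n:8]1[cH:9][c:6](Cc2ncco2)[n:3][n:4]1` holds one new five-membered ring, made of three nitrogens in a row and two carbons. C6 and C9 stay bonded to each other in that ring, and so do N4 and N3. The formal charges of the azide are gone from this drawing. The step drawn here, read from left to right, is a 1,3-dipolar cycloaddition of an azide to an alkyne.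

For the numbers, unless the sentence names something else, read every energy as electronic energy at B3LYP-D3(BJ)/def2-SVP in the gas phase and every barrier as measured from the complex of the two partners. Also, bond orders are Wiberg bond orders in the IAO basis.

Now the path. The atoms to watch are N8 and C9, and N3 and C6. The point at 2% of the stretch of the path in which the bonds change has an electronic energy at B3LYP-D3(BJ)/def2-SVP in the gas phase of 17.6 kcal/mol above the complex of the two partners, with 2.44 Å for N8-C9 (bond order 0.07), 2.58 Å for N3-C6 (0.07).

How high is the barrier? The calculation finds a barrier that comes to 22.8 kcal/mol in electronic energy above the complex of the two partners at B3LYP-D3(BJ)/def2-SVP in the gas phase. Beside it stands a barrier that comes to 26.8 kcal/mol in electronic energy above the complex of the two partners at ωB97M-V/def2-TZVP//B3LYP-D3(BJ)/def2-SVP in the gas phase.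

Where does the transition state lie? 33% of the stretch of the path in which the bonds change lies before the transition state. How far have the bond changes come there? Judged by how far the bond changes have come at the transition state, 23% on average (under 40% early, over 60% late), the transition state is early; the per cent of the stretch says where it lies on the way, which is another measure. Along the path the bonds change in one stage.

Back to N8 and C9, and N3 and C6. The point at 51% of the stretch of the path in which the bonds change has an electronic energy at B3LYP-D3(BJ)/def2-SVP in the gas phase of 18.7 kcal/mol above the complex of the two partners, with 2.04 Å for N8-C9 (bond order 0.48), 1.94 Å for N3-C6 (0.55). From the point at 51% of that stretch the energy has 78.0 kcal/mol yet to fall to the minimum at the product end of the path. The step as drawn has a reaction energy that comes to -59.3 kcal/mol in electronic energy between the minima at the two ends of the path at B3LYP-D3(BJ)/def2-SVP in the gas phase.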